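What bonds change in the step `C[Si:2](C)(C)[N:3]1CC[C@@H](C(F)F)[C:1]1=[O:4]>>C[Si:2](C)(C)[O:4][C:1]1=[N:3]CC[C@H]1C(F)F`, and how high is its barrier? Si2-O4 forms and Si2-N3 breaks; N3-C1 rises to a double bond and C1-O4 drops to a single bond. As drawn, from left to right, this step is a 1,3-shift of a silyl group from nitrogen to oxygen.

The reactant is a neutral five-membered lactam. Its ring runs from N3 through two methylene carbons and a methine carbon to C1, and C1 closes the ring back to N3. N3 has three neighbours: Si2, C1 and a ring methylene carbon. It is the lactam nitrogen, and it carries the silyl group. C1 is the carbonyl carbon, with a double bond to O4 and single bonds to N3 and to the ring methine carbon. O4 is a terminal oxygen, and C1 is its one neighbour. Si2 bears three methyl groups, and these three stay on Si2 in the product. N3 and O4 are both neighbours of C1, and the silyl group passes between these two atoms. The methine carbon next to C1 bears a hydrogen and a difluoromethyl group. It stands beside the reacting atoms, and its own bonds stay as drawn. Reactant and product are isomers with the same five-membered ring. What is new in the product is a ring carbon-nitrogen double bond between C1 and N3, with N3 now two-coordinate, and a silicon-oxygen bond on O4, which now bridges C1 and Si2.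

Barriers from the reactant at its lowest located minimum, in electronic energy, in the gas phase, on geometries optimised at B3LYP-D3(BJ)/def2-SVP. Between B3LYP-D3(BJ)/def2-SVP and ωB97M-V/def2-TZVP this step's barrier moves by -3.4 kcal/mol: from 29.0 kcal/mol to 25.6 kcal/mol. The class's own record, 92 steps computed alike: a median move of -2.1 kcal/mol, eight of ten from -3.6 kcal/mol to -1.5 kcal/mol: this step lies inside that span. For a next step of this class computed alike: add the class's median to the barrier at B3LYP-D3(BJ)/def2-SVP and allow for 1.5 kcal/mol: in eight of ten or more of these steps the sum lay that near the barrier at ωB97M-V/def2-TZVP. This step's own sum, 26.9 kcal/mol, misses its barrier at ωB97M-V/def2-TZVP by 1.3 kcal/mol: within the allowance; taken as it is, the barrier at B3LYP-D3(BJ)/def2-SVP misses that at ωB97M-V/def2-TZVP by 3.4 kcal/mol; this step is one of the 92 steps counted.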